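In `C[C:3]1=[CH:6][CH2:9][CH:4]=[C:7](C(F)F)[CH2:10]1>>C[c:3]1[cH:6][cH:9][cH:4][c:7](C(F)F)[cH:10]1.[H][H]` the bond H9-H10 forms, while H9-C9 and C10-H10 break.

The step drawn here, read from left to right, is a loss of dihydrogen from a cyclohexa-1,4-diene to an arene.

What is the reactant? It is a six-membered ring with two double bonds, C6-C3 and C7-C4, and two ring methylene carbons, C9 and C10. C9 stands between C6 and C4 and carries H9 and one further hydrogen. C10 stands between C3 and C7 and carries H10 and one further hydrogen.

What sits on the doubly bonded carbons? C3 bears a methyl group and C7 a difluoromethyl group, with C10 as the ring atom that joins these two carbons. C6 and C4 each bear one hydrogen.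

Where do the two departing hydrogens go? H9 and H10 end up as one molecule of dihydrogen.

What happens in the ring? C6-C3 and C7-C4 give up double-bond character. C9-C6, C9-C4, C3-C10 and C10-C7 gain double-bond character.

What is new in the product? It has an arene ring, in which C9 and C10 each bear a single hydrogen.

Both barriers count from the reactant at its lowest located minimum, at B3LYP-D3(BJ)/def2-SVP, with geometries and harmonic frequencies of that level, as an ideal gas at 298.15 K and 1 atm; in this class one molecule passes through the saddle point. To reach a free energy of activation the electronic barrier is corrected for zero-point energy, for thermal enthalpy and, through minus the temperature times its change, for entropy. This step's barrier: 48.2 kcal/mol in electronic energy, 44.0 kcal/mol in free energy; the correction is -4.2 kcal/mol. -4.0 kcal/mol is the median correction over 107 of the class's steps, and -4.4 kcal/mol to -3.6 kcal/mol holds four in five of them; the step told here lies inside that range. The rule to carry over: electronic barrier less 4.0 kcal/mol gives the barrier in free energy, within 0.4 kcal/mol for at least four in five counted steps. Here: 48.2 kcal/mol less 4.0 kcal/mol leaves 44.2 kcal/mol, against 44.0 kcal/mol computed: 0.2 kcal/mol apart, inside the margin.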